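`CC/[CH:5]=[CH:6]/[CH2:2][O:7][C:1]#[N:8]>>CC[C@H:5]([CH:6]=[CH2:2])[N:8]=[C:1]=[O:7]`

`COC/[CH:5]=[CH:6]/[CH2:2][O:7][C:1]#[N:8]>>COC[C@H:5]([CH:6]=[CH2:2])[N:8]=[C:1]=[O:7]`

Taken from left to right as drawn, each of the two reactions is a [3,3]-sigmatropic rearrangement of an allylic cyanate or thiocyanate to an isocyanate or isothiocyanate.

One group is swapped between the two structures: the ethyl member has an ethyl group on C5, and the methoxymethyl member has a methoxymethyl group there. On the left-hand side of each reaction stands an allylic cyanate: C5 and C6 share a double bond, C6 is joined to the methylene carbon C2, C2 carries O7, and O7 carries the cyano group, C1 and N8. On the right-hand side stands an isocyanate, with N8, C1 and O7 in a chain. The right-hand side has the new bond N8-C5; O7-C2 is lost. C1-O7 rises to a double bond, C2-C6 rises to a double bond, and C6-C5 drops to a single bond. N8-C1 is triple on the left and double on the right. The changed group sits on C5 on both sides, directly on an atom whose bonds change.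

Right-hand side less left-hand side, taken between the reactant and the product, each at its lowest located minimum: that is either member's reaction energy; the reaction energies compared come from the single level B3LYP-D3(BJ)/def2-SVP, for the gas phase; reaction energies are ranked with their signs, the more negative being the lower, and not ranked at 1.0 kcal/mol or less apart; the same structures, optimised at B3LYP-D3(BJ)/def2-SVP, are used for both kinds of energy, and the harmonic frequencies come from that level; the conditions behind a free energy are an ideal gas at 1 atm for each molecule, and 298.15 K. The ethyl member has a reaction energy of -29.7 kcal/mol in electronic energy, the methoxymethyl member one of -30.4 kcal/mol: too close to call, the difference being 0.7 kcal/mol. The ethyl member's reaction energy in free energy amounts to -29.1 kcal/mol, the methoxymethyl member's to -30.3 kcal/mol: a difference of 1.2 kcal/mol, and the methoxymethyl member lies lower. Subtracting the ethyl member's reaction energy from the methoxymethyl member's gives the energy of a formal exchange: the methoxymethyl member's reaction forwards, the ethyl member's backwards. Between electronic energy and free energy the shifts in reaction energy are +0.6 kcal/mol for the ethyl member, +0.1 kcal/mol for the methoxymethyl member; that takes the difference from -0.7 kcal/mol to -1.2 kcal/mol: a change of 0.5 kcal/mol. In this class, where 205 pairs of 147 reactions are counted, the median sizes are 0.6 kcal/mol for the shift of a reaction energy and 0.7 kcal/mol for the change of a difference; in eight pairs out of ten the change stays at 1.3 kcal/mol or less; for the 151 pairs that can be ranked in electronic energy, the ranking in free energy is the same in 121, reversed in none and too close to call in 30; this pair is one of the pairs counted for the class. Given a further pair from this class, the difference in electronic energy serves as the estimate in free energy, to within 1.3 kcal/mol eight times out of ten; the ranking is kept in 121 of 151 ranked pairs; single reaction energies are shifted no more than differences in this class: 0.6 kcal/mol against 0.7 kcal/mol in the median; the accuracy of the harmonic treatment is not what these counts test. Carried over unchanged, this pair's difference would be off by 0.5 kcal/mol, within the 1.3 kcal/mol allowed; no ranking can be given in electronic energy; in free energy the methoxymethyl member is the lower.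

How often such an estimate holds was counted on some computed cases of the class; for further cases it may hold less often.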